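`C1CC1[C:4]([CH:5]=[C:3]=[O:8])=[O:9].C[C:1](C(F)(F)F)=[O:10]`

Look at what sits around the reacting atoms. C4 carries the cyclopropyl ring and the oxygen O9, and its neighbour C5 links it to C3, the ketene carbon with O8 on it. In the other molecule, C1 bears a methyl group, a trifluoromethyl group and the oxygen O10. Here is the reaction as drawn: `C1CC1[C:4]([CH:5]=[C:3]=[O:8])=[O:9].C[C:1](C(F)(F)F)=[O:10]>>C[C@:1]1(C(F)(F)F)[O:9][C:4](C2CC2)=[CH:5][C:3](=[O:8])[O:10]1`.

The step drawn here, read from left to right, is a [4+2] cycloaddition of an alpha-oxoketene with a carbonyl compound to a 1,3-dioxin-4-one.

Which bonds change? O9-C1 forms, and C3-O10 forms as the second new bond. C4-C5 rises to a double bond, while O9-C4, C3-C5 and C1-O10 each drop to a single bond. The product as drawn holds a six-membered ring.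

What would you expect from the structures alone? The forecaster reasoned that the trifluoromethyl group would make C1 a good acceptor for O9, but it thought the same group would weaken O10 as a donor. The forecaster judged that these two effects would roughly offset, and it expected a barrier in the usual range for a ketene with a carbonyl partner. The forecaster argued that two strong new bonds would outweigh the loss of one weak ketene pi bond and one carbonyl pi bond, and it expected a clearly downhill step.

Now for the height of the barrier. What follows is electronic energy at ωB97M-V/def2-TZVP on geometries from B3LYP-D3(BJ)/def2-SVP in the gas phase wherever nothing else is named, with each barrier counted from the separated molecules. The calculation arrives at a 1.5 kcal/mol barrier in electronic energy above the separated molecules at ωB97M-V/def2-TZVP//B3LYP-D3(BJ)/def2-SVP in the gas phase. The blind forecast of 17.0 kcal/mol for the barrier in electronic energy above the separated molecules at ωB97M-V/def2-TZVP//B3LYP-D3(BJ)/def2-SVP in the gas phase was 15.5 kcal/mol too high.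

Where else could you start counting? The complex offers a second start, and from there you get an 8.2 kcal/mol barrier in electronic energy above the complex of the two partners at ωB97M-V/def2-TZVP//B3LYP-D3(BJ)/def2-SVP in the gas phase.

Now go through the kinds of energy, back at the separated molecules. With zero-point energy you have a 3.2 kcal/mol barrier in electronic energy with zero-point energy above the separated molecules at ωB97M-V/def2-TZVP//B3LYP-D3(BJ)/def2-SVP in the gas phase. Enthalpy brings a 2.4 kcal/mol barrier in enthalpy above the separated molecules at ωB97M-V/def2-TZVP//B3LYP-D3(BJ)/def2-SVP in the gas phase. Free energy then comes to a 17.4 kcal/mol barrier in free energy (harmonic, 1 atm) above the separated molecules at ωB97M-V/def2-TZVP//B3LYP-D3(BJ)/def2-SVP in the gas phase. Going from electronic energy to free energy (harmonic, 1 atm) at B3LYP-D3(BJ)/def2-SVP in the gas phase raises the barrier, counted from the separated molecules, by 15.9 kcal/mol. And the low modes? Their treatment after Grimme gives a 17.7 kcal/mol barrier in free energy (low modes after Grimme, 1 atm) above the separated molecules at ωB97M-V/def2-TZVP//B3LYP-D3(BJ)/def2-SVP in the gas phase.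

A standard state is the reference at which each species counts in a free energy, and for dissolved molecules that reference is a fixed molarity, where a gas uses a fixed pressure. On that footing you have a 15.5 kcal/mol barrier in free energy (harmonic, 1 M) above the separated molecules at ωB97M-V/def2-TZVP//B3LYP-D3(BJ)/def2-SVP in the gas phase. The low-mode treatment on the same footing gives a 15.8 kcal/mol barrier in free energy (low modes after Grimme, 1 M) above the separated molecules at ωB97M-V/def2-TZVP//B3LYP-D3(BJ)/def2-SVP in the gas phase.

So where does the step lead? The path ends with a reaction energy of -23.1 kcal/mol in electronic energy between the minima at the two ends of the path at ωB97M-V/def2-TZVP//B3LYP-D3(BJ)/def2-SVP in the gas phase. The same path shows a reaction energy of -23.0 kcal/mol in electronic energy between the minima at the two ends of the path at B3LYP-D3(BJ)/def2-SVP in the gas phase. The two sides give a reaction energy of -29.8 kcal/mol in electronic energy between the separate, relaxed molecules of the two sides at ωB97M-V/def2-TZVP//B3LYP-D3(BJ)/def2-SVP in the gas phase. The blind forecast of -22.0 kcal/mol for the reaction energy in electronic energy between the separate, relaxed molecules of the two sides at ωB97M-V/def2-TZVP//B3LYP-D3(BJ)/def2-SVP in the gas phase was 7.8 kcal/mol too high.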